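`FC(F)(F)c1ccc([N:9]=[N+:4]=[N-:3])cc1.C1CC1[CH:1]=[CH2:2]`

The bonds change within a ring of five reacting atoms: N9, N4 and N3 of the azide, C1 and C2 of the alkene. The azide is `FC(F)(F)c1ccc([N:9]=[N+:4]=[N-:3])cc1`, in which N9 carries the aryl ring with its trifluoromethyl group, N4 is the central nitrogen with the positive formal charge, and N3 is the terminal nitrogen with the negative one. The alkene is `C1CC1[CH:1]=[CH2:2]`, in which C1 bears the cyclopropyl group and C2 is the methylene end.

What has to happen can be read from the product, `FC(F)(F)c1ccc([N:9]2[N:4]=[N:3][C@@H:1](C3CC3)[CH2:2]2)cc1`. N9-C2 forms and N3-C1 forms, so the aryl-bearing nitrogen ends up on the methylene carbon and the terminal nitrogen on the carbon with the cyclopropyl group. C2-C1 drops to a single bond, and N9-N4 drops to a single bond as well. The double bond that remains in the product lies between N4 and N3.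

Three things are open. How many stages does the path have? Where on it does the transition state lie? And how high is the barrier?

The number of stages comes at once: the path runs in one stage. There is then a single saddle point to locate and a single barrier to ask about.

Two conventions are needed for a walk along the path. For the bonds, by bond order is meant the Wiberg bond order in the IAO basis. For the energies, the level is B3LYP-D3(BJ)/def2-SVP in the gas phase and the energies are given in electronic energy, unless something else is named; a barrier is counted from the complex of the two partners.

The place to look on the reactant side of the path is the pair of gaps between the nitrogen ends of the azide and the two alkene carbons. How wide are they, and what has been paid in energy there? In the calculation, 23% into the stretch of the path in which the bonds change, the electronic energy at B3LYP-D3(BJ)/def2-SVP in the gas phase stands at 17.1 kcal/mol above the complex of the two partners; N9-C2 is 2.35 Å long (bond order 0.14), N3-C1 is 2.41 Å long (0.14).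

Next comes the position of the top. Counted along the same stretch, the transition state lies at 45% of the stretch of the path in which the bonds change. A second way to place it is by the bonds themselves: judged by how far the bond changes have come, the transition state is early.

How do the two new bonds stand relative to that top? For the bond to the methylene carbon, N9-C2 reaches half of its change at 58% of the stretch of the path in which the bonds change. For the bond to the cyclopropyl-bearing carbon, N3-C1 reaches half of its change at 55% of that stretch.

Beyond the top, the same two contacts are again the thing to watch, now on the product side, along with the energy that goes with them. The computed path has this: 77% into the stretch of the path in which the bonds change, the electronic energy at B3LYP-D3(BJ)/def2-SVP in the gas phase stands at 8.2 kcal/mol above the complex of the two partners; N9-C2 is 1.83 Å long (bond order 0.72), N3-C1 is 1.78 Å long (0.76).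

What remains is the height of the barrier itself. The path's own level yields a 20.5 kcal/mol barrier in electronic energy above the complex of the two partners at B3LYP-D3(BJ)/def2-SVP in the gas phase. A single-point energy on the same geometries gives a 25.4 kcal/mol barrier in electronic energy above the complex of the two partners at ωB97M-V/def2-TZVP//B3LYP-D3(BJ)/def2-SVP in the gas phase.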